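What could the forecaster see? It had the structures, the bonds that change, the level and the medium, and it had no number of the calculation: no energy, no length, no charge.

The drawing to start from is `N#CC[N:7]=[N+:3]=[N-:2].C[C:5](C)=[CH:4]C1CCC1>>C[C:5]1(C)[N:7](CC#N)[N:3]=[N:2][C@@H:4]1C1CCC1`. The step drawn here, read from left to right, is a 1,3-dipolar cycloaddition of an azide to an alkene. Partner A is `N#CC[N:7]=[N+:3]=[N-:2]`, which bears N2, N3 and N7, and partner B is `C[C:5](C)=[CH:4]C1CCC1`, which bears C4 and C5. On partner A the cyanomethyl group stands on N7, and N2 is the terminal nitrogen. On partner B, C5 carries two methyl groups, while C4 carries a hydrogen and the cyclobutyl group. Two bonds form, N7-C5 and N2-C4, and the drawn product holds a five-membered ring.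

Which partner should supply the electrons? The forecaster reasoned that the alkene would act as the donor and the azide as the acceptor. It thought that the cyanomethyl group would make the azide a somewhat better acceptor. What should that mean for the two contacts? The forecaster judged that N2 and C4 should be the natural electronic match, and it expected N2-C4 to be the shorter forming bond. The forecaster expected N7-C5 to be noticeably longer, since C5 carries two methyl groups and N7 the cyanomethyl group.

And the height of the climb? The forecaster reasoned that the azide would have to bend and the alkene to pyramidalize before much bonding could be gained. It thought that the two methyl groups on C5 would add cost and that the cyanomethyl group would offset part of that cost. From these costs the forecaster inferred a figure for the barrier above the weakly bound complex. And where on the path should the saddle lie? The forecaster pictured the transition state as central, neither reactant-like nor product-like.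

Now the calculation, beginning with the path itself: is there an intermediate to worry about? The path has a single stage. The saddle point carries a single imaginary frequency of 342i cm-1.

How long are the two contacts there? The optimised structure has an N7-C5 distance of 2.26 Å at the transition state. The forecast of 2.45 Å for N7-C5 proved 0.19 Å too long. The other contact comes to an N2-C4 distance of 2.13 Å. The forecast of 2.05 Å for N2-C4 proved 0.08 Å too short, which counts as a hit. Against these stand an N7-C5 distance of 1.49 Å at the product end of the path and an N2-C4 distance of 1.48 Å.

Distances are one yardstick, and a second is needed. By bond order is meant the Wiberg bond order in the IAO basis, by charge the IAO charge, at B3LYP-D3(BJ)/def2-SVP. The forming bonds show a bond order of 0.26 for N7-C5 at the transition state and a bond order of 0.36 for N2-C4. The bonds already present in the partners show a bond order of 1.39 for N7-N3, a bond order of 1.49 for C5-C4 and a bond order of 2.10 for N3-N2. As progress, N7-C5 stands at 28% of its change in bond order, and N2-C4 stands at 36% of its change in bond order. On average the two forming bonds stand at 32% of their change in bond order, with a synchronicity of 0.86 at the transition state. The blind forecast that the transition state would be central does not hold: the transition state is early.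

Which frontier pair lies closer in energy? The gap from the HOMO of partner B to the LUMO of partner A at B3LYP-D3(BJ)/def2-SVP, 4.7 eV, is smaller than the gap from the HOMO of partner A to the LUMO of partner B at B3LYP-D3(BJ)/def2-SVP, 8.4 eV. And where does the charge go? Partner B has given up 0.14 e of charge at the transition state, and partner A has taken up 0.14 e of charge at the transition state.

What remains are the energies, and a convention has to come before them. Here the level is B3LYP-D3(BJ)/def2-TZVP//B3LYP-D3(BJ)/def2-SVP in the gas phase, energies are told in electronic energy and a barrier is measured from the complex of the two partners, save where something else is named. Does the step pay for itself once the ring stands? The calculation has a reaction energy of -18.3 kcal/mol at B3LYP-D3(BJ)/def2-TZVP//B3LYP-D3(BJ)/def2-SVP in the gas phase, in electronic energy, between the minima at the two ends of the path. What does the saddle point cost, and who pays? For the climb from the separated molecules, the 21.9 kcal/mol of electronic energy to distort partner A, the 8.5 kcal/mol of electronic energy to distort partner B and the electronic interaction energy of -19.4 kcal/mol between them add up to the barrier of 11.0 kcal/mol in electronic energy above the separated molecules at B3LYP-D3(BJ)/def2-SVP in the gas phase.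

The remaining question is the height of the step itself, and the calculation finds a barrier of 21.0 kcal/mol at B3LYP-D3(BJ)/def2-TZVP//B3LYP-D3(BJ)/def2-SVP in the gas phase, in electronic energy, above the complex of the two partners. The blind forecast of 23.0 kcal/mol for the barrier in electronic energy above the complex of the two partners at B3LYP-D3(BJ)/def2-TZVP//B3LYP-D3(BJ)/def2-SVP in the gas phase proved 2.0 kcal/mol too high, which counts as a hit. With the geometries unchanged, a better level, ωB97M-V/def2-TZVP, gives this step a barrier of 23.4 kcal/mol above the complex of the two partners and a reaction energy of -29.1 kcal/mol.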